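On the reactant side sit two small molecules: a carboxylic acid with a methyl group on its carbonyl carbon, and a carbon that holds two amino groups, a hydroxyl group and one hydrogen. The whole change reads `C[C:9](=O)[OH:3].N[CH:2](N)O>>C[C:9](=O)[C:2](N)(N)O.[OH2:3]`. C2-C9 forms and H2-O3 forms, while C2-H2 breaks and C9-O3 breaks, and the four reacting atoms make a ring of four at the transition state. For the names used below, partner A is `N[CH:2](N)O`, which bears C2 and H2, and partner B is `C[C:9](=O)[OH:3]`, which bears O3 and C9. In the calculation, each end of the path is one complex in which the molecules lie side by side.

In the order reactant end of the path, transition state, product end, the bonds that change have these Wiberg orders (IAO basis, at B3LYP-D3(BJ)/def2-SVP): C2-C9 0.00, 0.30, 0.88; H2-O3 0.00, 0.40, 0.80; C2-H2 0.91, 0.29, 0.00; C9-O3 1.11, 0.48, 0.00.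

C2-H2 is the only carbon-hydrogen bond on the diamino carbon, and C2-C9 is the link from that carbon to the acid's carbonyl carbon; among the bonds that form or break the one furthest along at the transition state is C2-H2, which breaks, at 68% of its change in bond order; the one least far along is C2-C9, which forms, at 34%. The acid has to open its C9-O3 bond and the diamino carbon has to let go of H2, and to reach their shapes at the transition state the two partners need about as much electronic energy at B3LYP-D3(BJ)/def2-SVP in the gas phase: partner A 40.4 kcal/mol, partner B 41.5 kcal/mol. Between the two bent fragments the computed structure has an electronic interaction energy of -8.5 kcal/mol between the two distorted partners at the transition state at B3LYP-D3(BJ)/def2-SVP in the gas phase.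

In e, and once more in the order reactant end of the path, transition state, product end, the named atoms bear these IAO charges, at B3LYP-D3(BJ)/def2-SVP: C2 0.29, 0.23, 0.37; H2 0.11, 0.29, 0.32; O3 -0.46, -0.59, -0.71; C9 0.54, 0.44, 0.37.

O3 is the hydroxyl oxygen of the acid, which ends up as the oxygen of water, and the largest shift toward negative charge among the named atoms on the way to the transition state is O3's: 0.13 e. H2 is the hydrogen that passes from the diamino carbon to that oxygen, and among the named atoms H2 has become more positive by 0.18 e on the way to the transition state, more than any other.

Added up over the changing bonds that end at one atom, the Wiberg orders at the reactant end of the path, at the transition state and at the product end come to: O3 (H2-O3 and C9-O3): 1.11, 0.88, 0.80, at the transition state neither lowest nor highest by as much as 0.10; H2 (H2-O3 and C2-H2): 0.91, 0.69, 0.80, lowest at the transition state.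

For this exchange of the acid's hydroxyl group against the diamino carbon, the calculation gives a 79.6 kcal/mol barrier in electronic energy above the separated molecules at ωB97M-V/def2-TZVP//B3LYP-D3(BJ)/def2-SVP in the gas phase.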